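`CC[N+:6](=[CH2:3])[O-:4].C[C:8]#[CH:2]`

Begin, all of you, with the ring of atoms in which the bonds change: at the saddle point the reacting atoms form a ring of five, and its members are C3, N6, O4, C8 and C2. Where do those atoms come from? Here is the reaction: `CC[N+:6](=[CH2:3])[O-:4].C[C:8]#[CH:2]>>CC[N:6]1[CH2:3][CH:2]=[C:8](C)[O:4]1`.

As drawn, from left to right, this step is a 1,3-dipolar cycloaddition of a nitrone to an alkyne.

Take the left-hand molecule. It is the nitrone, and you can count three of the reacting atoms in it, in a row: C3, N6 and O4. C3 is a methylene end, carrying two hydrogens, and it is double-bonded to N6. N6 bears the formal positive charge and carries an ethyl group. O4 bears the formal negative charge and is bonded to N6 alone. What about the partner? It is a terminal alkyne, and it brings the remaining two reacting atoms, C2 and C8, joined by the triple bond. C2 is the end carbon and carries one hydrogen. C8 is the inner carbon and carries a methyl group.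

Which atoms meet? Read the labels on the right-hand side. C3 now has C2 as a neighbour, and O4 has C8. Two bonds form: C3-C2 and O4-C8. Which drawn bonds break? None does: each molecule keeps its atoms in one chain, and the two new bonds close the two chains into a ring. C3-N6 drops to a single bond. C2-C8 drops to a double bond. N6 and O4 stay joined by a line drawn single on both sides, and the product shows no formal charge on either atom.

What do the reacting atoms bear in the product? The ethyl group stays on N6, now a neutral ring nitrogen bonded to C3 and O4. C3 is a ring methylene between N6 and C2. C2 keeps its hydrogen and C8 keeps its methyl group, so the carbon with the methyl group is the one joined to the ring oxygen, and the carbon with the hydrogen is the one joined to the methylene end.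

A bond's progress is the share made of its change in Wiberg bond order from end to end of the path; the energies, electronic, in the gas phase, at B3LYP-D3(BJ)/def2-SVP, count from the complex of the two partners. This step's barrier is 15.6 kcal/mol and its reaction energy -43.0 kcal/mol. The saddle point in numbers: C3-C2 2.14 Å (bond order 0.37) and O4-C8 2.18 Å (bond order 0.28). On the mean the two forming bonds have come 32% of their way at the saddle point; the 223 steps of its class computed alike show a median of 31%, eight of ten between 28% and 33%: this step lies at the upper edge of that span, within a point of its end. Cut in two at their median reaction energy, -43.3 kcal/mol, these steps part so: the more downhill half has its saddle points at a median of 29%, the other half at 32%: in this class the bonds have come less far at the saddle points of the more downhill steps; this step is of the less downhill half. Three classes, computed alike and ordered by their median reaction energies, each with that median and, behind it, the median of how far the bonds have come at its saddle points: this step's own class, 223 steps: -43.3 kcal/mol, 31%; 45 steps of the kind a 1,3-dipolar cycloaddition of an azimine to an alkene: -26.9 kcal/mol, 39%; 143 steps of the kind a [2+2] cycloreversion of a beta-lactone to a ketene and a carbonyl compound: +25.4 kcal/mol, 62%. Within 3 points of the median of this step's class: there lie eight of ten or more of its steps, and so much a next step of the class has to allow for; less far the more downhill that next step is.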